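`C[C@H:4]1[CH:1]=[C:9](C(=O)C(F)(F)F)[CH2:2][S:7]1(=O)=O>>C/[CH:4]=[CH:1]/[C:9](C(=O)C(F)(F)F)=[CH2:2].O=[S:7]=O`

`CC(=O)[C:9]1=[CH:1][C@H:4](C)[S:7](=O)(=O)[CH2:2]1>>CC(=O)[C:9](/[CH:1]=[CH:4]/C)=[CH2:2].O=[S:7]=O`

The two reactions shown share their class: either one, taken from left to right as drawn, is a cheletropic loss of sulfur dioxide from a 3-sulfolene to a diene.

The single change between the two structures is the group on C9: trifluoroacetyl in the trifluoroacetyl member, acetyl in the acetyl member. Each left-hand side is one molecule, a five-membered ring of C4, C1, C9, C2 and S7. S7 carries two oxygen atoms, C4 carries a methyl group, and C1 and C9 share the double bond of the ring. Each right-hand side is two molecules: sulfur dioxide, which holds S7 and its two oxygen atoms, and an open-chain diene that runs from the methyl group through C4, C1 and C9 to C2. The same bonds change in both reactions. C4-S7 and C2-S7 break, and the ring is gone. C4-C1 rises to a double bond, C9-C2 rises to a double bond, and C1-C9 drops to a single bond. The changed group stands on C9 on each side, joined there through its carbonyl carbon. C9 is itself an atom whose bonds change. C1 and C2 stand next to it, C4 and S7 further off.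

Either member's reaction energy is a difference between the separate, relaxed molecules of the two sides: right-hand side less left-hand side; lower means further towards the negative; at 1.0 kcal/mol or less apart, two reaction energies are too close to call; the level B3LYP-D3(BJ)/def2-SVP and electronic energy are common to the four reaction energies; the structures of reactants and products were optimised once, in the gas phase, and both media use them.

In the gas phase, 10.5 kcal/mol is computed as the reaction energy of the trifluoroacetyl member, 10.8 kcal/mol as that of the acetyl member: too close to call, the difference being 0.3 kcal/mol.

In a conductor-like polarizable continuum model of acetonitrile the reaction energy of the trifluoroacetyl member is 13.8 kcal/mol and that of the acetyl member 14.9 kcal/mol; the difference comes to 1.1 kcal/mol, and the lower value belongs to the trifluoroacetyl member.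

The acetyl member's reaction energy less the trifluoroacetyl member's equals the energy of an exchange on paper, in which the acetyl member's reaction runs forwards and the trifluoroacetyl member's backwards.

The shifts from the gas phase to the conductor-like model of acetonitrile are +3.3 kcal/mol (the trifluoroacetyl member) and +4.1 kcal/mol (the acetyl member); that takes the difference from +0.3 kcal/mol to +1.1 kcal/mol: a change of 0.8 kcal/mol.

From 285 reactions of this class 365 pairs were formed and counted: by size, reaction energies shift by 3.2 kcal/mol in the median and differences change by 0.5 kcal/mol; eight in ten differences change by no more than 0.9 kcal/mol; a lower member is named in the gas phase in 269 pairs; in the conductor-like model of acetonitrile that member stays lower in 258, gives way in none, and the call is too close in 11; this pair was itself counted.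

For one more pair from the class, the difference in the gas phase is kept as the estimate in the conductor-like model of acetonitrile, with 0.9 kcal/mol either way covering eight cases out of ten; in 258 of the 269 ranked pairs the lower member stays the same; the 0.5 kcal/mol of a difference compares with 3.2 kcal/mol for a reaction energy on its own: at least double; the accuracy of the continuum model is not what these counts test.

For this pair the rule is off by 0.8 kcal/mol, a miss within the 0.9 kcal/mol that covers eight pairs in ten; in the gas phase no lower member can be named, while in the conductor-like model of acetonitrile the trifluoroacetyl member lies lower.

How often such an estimate holds was counted on some computed cases of the class; for further cases it may hold less often.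

With the geometries unchanged, a better level, ωB97M-V/def2-TZVP, gives gas-phase reaction energies of +18.8 kcal/mol for the trifluoroacetyl member and +20.2 kcal/mol for the acetyl member. By those values the trifluoroacetyl member has the lower reaction energy.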